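The forecaster thought first of a methyl group handed from one nitrogen to another while the core of the molecule comes apart. What do the drawn structures say? The reactant is `[H]/N=[C:3](/[NH:4][CH3:7])[N:9](C)O`. The products are `C[N:9](O)[CH3:7]` and `N=[C:3]=[NH:4]`. Between these pictures C7-N9 forms, C7-N4 breaks and N9-C3 breaks. The reacting atoms C7, N4, C3 and N9 make a ring of four atoms at the saddle point.

How high did the forecaster put the barrier? The forecaster reasoned that a saturated carbon would have to be partly bonded to both nitrogens at once through a single orbital. It reasoned that the four-membered arrangement would be costly and that orbital symmetry would give no help. The forecaster argued that C3 would have to rehybridise toward a linear cumulated unit, and that the lone pair on N9 would have to be withdrawn from conjugation with C3. The forecaster judged that the hydroxyl group would make N9 a poorer nucleophile toward the incoming methyl group. A high barrier was expected.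

Where did the forecaster put the transition state? The forecaster reasoned that the products would give up the delocalisation of the reactant, so the transition state should be late. C7-N4 was expected to be well stretched there. N9-C3 was expected to be substantially elongated as well.

What does the geometry at the saddle point look like? The calculation gives 2.09 Å for C7-N9 and 2.17 Å for C7-N4 and 1.50 Å for N9-C3 at the transition state. On the two bonds to the methyl carbon: C7-N4 at the transition state, 2.17 Å, is longer than C7-N9, 2.09 Å.

How far has each bond changed? A word on terms: by bond order is meant the Wiberg bond order in the IAO basis, by charge the IAO charge, at B3LYP-D3(BJ)/def2-SVP on the data set's geometries. The calculation gives a C7-N9 bond order of 0.42 at the transition state and a C7-N4 bond order of 0.41. On the two breaking bonds: the bond order of N9-C3 at the transition state, 0.85, is larger than that of C7-N4, 0.41. The calculation also gives an N4-C3 bond order of 1.40 at the transition state. As shares of the whole change: C7-N9 stands at 41% of its change in bond order, C7-N4 stands at 58% of its change in bond order, and N9-C3 stands at 24% of its change in bond order. Over all three: on average the three forming and breaking bonds stand at 41% of their change in bond order.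

Where does the charge sit in the four-membered ring? The calculation finds C7 with a charge of -0.25 e and N4 with a charge of -0.55 e. Beside them stand C3 with a charge of 0.30 e and N9 with a charge of 0.04 e.

How high is the saddle point? A convention comes before the energies: unless something else is named, an energy here is an electronic energy at B3LYP-D3/TZVP in the gas phase, and a barrier is counted from the reactant as the data set optimised it on its own. The energies are the RGD1 data set's own, at B3LYP-D3/TZVP; the set assigned the saddle point to this reaction with a trained classifier and reports no path followed from it at a DFT level; bond orders and charges are ours, at B3LYP-D3(BJ)/def2-SVP on the data set's geometries. The calculation gives an 81.6 kcal/mol barrier in electronic energy at B3LYP-D3/TZVP in the gas phase (above the reactant as the data set optimised it on its own). For the two sides it gives a reaction energy in electronic energy at B3LYP-D3/TZVP in the gas phase (between the molecules of the two sides, each as the data set optimised it on its own) that comes to 17.8 kcal/mol. For the way back it gives a reverse barrier in electronic energy at B3LYP-D3/TZVP in the gas phase (above the separate products, each as the data set optimised it on its own) that comes to 63.8 kcal/mol.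

What became of each item of the forecast? On the barrier: the blind forecast of 58.0 kcal/mol for the barrier in electronic energy at B3LYP-D3/TZVP in the gas phase (above the reactant as the data set optimised it on its own) was 23.6 kcal/mol too low. On the place of the transition state: the blind forecast that the transition state would be late does not hold: the transition state is central. On the bond from the methyl carbon to N4: the blind forecast of 2.05 Å for C7-N4 at the transition state was 0.12 Å too short, which counts as a hit. On the bond from N9 to the central carbon: the forecast of 1.95 Å for N9-C3 was 0.45 Å too long.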